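The forecaster could see the two drawn structures, the list of bonds that change, and the method to be used; no energy, no length and no bond order of the calculation was available to it. The structures themselves are quickly described. In the reactant `[H]/N=[C:9](\[C:4](O)=[CH:5]/N)[CH2:3]C` the methylene carbon C3 of an ethyl group is attached to the imine carbon C9. C9 is joined to C4, which bears a hydroxyl group, and C4 is joined by a double bond to C5, which bears an amino group. In the product `C[CH2:3][CH:5](N)[C:4](O)=[C:9]=N` the ethyl group stands on C5. As drawn, C3-C9 breaks and C3-C5 forms, while C4-C5 drops to a single bond and C4-C9 rises to a double bond. No hydrogen changes place. The reacting atoms C3, C9, C4 and C5 close a ring of four atoms at the transition state.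

The forecaster reasoned that the migrating carbon has only one orbital to offer to both ends of the three-carbon unit. It reasoned that a closed-shell shift of a plain alkyl group over such a span should be orbitally disfavoured. The saddle point was therefore expected to have both partial bonds long, with the strength of the old bond given up before the new bond could repay it. The forecaster thought that the amino group on C5 and the hydroxyl group on C4 would help the new bond somewhat, and it thought that the imine nitrogen would do less for the carbon that gives up its substituent. The forecaster concluded that the barrier should lie in the range of forbidden thermal alkyl shifts. The forming contact was expected to be the shorter of the two. The transition state was expected to be central.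

The geometry comes before the energies. According to the calculation, the path runs in one stage, and the saddle point carries a single imaginary frequency of 664i cm-1. The optimised structure has C3-C9 at 2.14 Å at the transition state, against C3-C9 at 1.52 Å at the reactant end of the path. On this breaking bond, the blind forecast of 2.15 Å for C3-C9 at the transition state was 0.01 Å too long, which counts as a hit. The other contact of C3 appears as C3-C5 at 2.33 Å; it ends as C3-C5 at 1.54 Å at the product end of the path. The blind forecast of 2.05 Å for C3-C5 at the transition state was 0.28 Å too short.

How far have the bonds come at this point? A convention is needed here: bond orders are Wiberg bond orders in the IAO basis and charges are IAO charges, at B3LYP-D3(BJ)/def2-SVP. The analysis assigns a bond order of 0.41 for C3-C9 at the transition state and a bond order of 0.32 for C3-C5. In terms of progress, C3-C9 has made 59% of its change in bond order, and C3-C5 has made 33% of its change in bond order. The two bonds of the carbon backbone stand at a bond order of 1.54 for C4-C9 and a bond order of 1.11 for C4-C5. For the pair of bonds to C3, on average the two forming and breaking bonds stand at 46% of their change in bond order. As to the position of the saddle point along the path, the blind forecast that the transition state would be central holds: this is a central transition state.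

The energies remain, and they also need a convention: unless something else is named, an energy here is an electronic energy at ωB97M-V/def2-TZVP on geometries from B3LYP-D3(BJ)/def2-SVP in the gas phase, and a barrier is counted from the minimum at the reactant end of the path. The product side lies at a reaction energy of 20.4 kcal/mol in electronic energy between the minima at the two ends of the path at ωB97M-V/def2-TZVP//B3LYP-D3(BJ)/def2-SVP in the gas phase. The method used for the geometries itself gives a 93.6 kcal/mol barrier in electronic energy above the minimum at the reactant end of the path at B3LYP-D3(BJ)/def2-SVP in the gas phase. A second functional on the same geometries yields a 98.3 kcal/mol barrier in electronic energy above the minimum at the reactant end of the path at M06-2X/def2-TZVP//B3LYP-D3(BJ)/def2-SVP in the gas phase. The reference value for this step is a 97.8 kcal/mol barrier in electronic energy above the minimum at the reactant end of the path at ωB97M-V/def2-TZVP//B3LYP-D3(BJ)/def2-SVP in the gas phase. Here the blind forecast of 55.0 kcal/mol for the barrier in electronic energy above the minimum at the reactant end of the path at ωB97M-V/def2-TZVP//B3LYP-D3(BJ)/def2-SVP in the gas phase was 42.8 kcal/mol too low.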